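What happens to this cycloaddition when the cyclopropyl group on the alkyne is replaced by a methoxymethyl group?

Good question, and we can start with the drawing. The partner `C/[N:6]=[N+:2](\C)[N-:1]C(=O)OC` has three nitrogens in a row. N1 carries the ester group and a formal negative charge, N2 carries a methyl group and a formal positive charge, and N6 carries a methyl group. The alkyne is `[CH:3]#[C:7]C1CC1` in the cyclopropyl member and `[CH:3]#[C:7]COC` in the methoxymethyl member. Its terminal carbon C3 bears a hydrogen, and C7 bears the group that varies. Two bonds form, N6-C3 and N1-C7, and a five-membered ring closes. For the cyclopropyl member, the whole change is `COC(=O)[N-:1]/[N+:2](C)=[N:6]/C.C1CC1[C:7]#[CH:3]>>COC(=O)[N:1]1[N:2](C)[N:6](C)[CH:3]=[C:7]1C1CC1`. The varied group thus sits on an atom that gains a bond. Nothing else differs between the two reactions.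

From the structures alone, what would one expect? The forecaster reasoned that the ether oxygen of the methoxymethyl group would withdraw electron density and activate the alkyne toward the nitrogen anion. It expected the cyclopropyl group to act as a donor and raise the barrier. The forecaster judged both effects to be remote and small, but was mistaken in calling the cyclopropyl effect remote, as that group sits directly on the reacting carbon C7. The forecaster expected the methoxymethyl alkyne to have the lower barrier.

For the calculation, energies are given in electronic energy at ωB97M-V/def2-TZVP//B3LYP-D3(BJ)/def2-SVP in the gas phase, unless something else is named, and a barrier is counted from the separated molecules. The blind forecast that the methoxymethyl member would have the lower barrier holds: the barrier in electronic energy above the separated molecules at ωB97M-V/def2-TZVP//B3LYP-D3(BJ)/def2-SVP in the gas phase for the methoxymethyl member, 9.3 kcal/mol, is lower than that for the cyclopropyl member, 11.9 kcal/mol. As to the size of the gap, the blind forecast of 1.5 kcal/mol for the gap by which the methoxymethyl member would lie below the other, both barriers taken in electronic energy above the separated molecules at ωB97M-V/def2-TZVP//B3LYP-D3(BJ)/def2-SVP in the gas phase, came out 1.1 kcal/mol too small, which counts as a hit. Stated from the cyclopropyl side, the barrier in electronic energy above the separated molecules at ωB97M-V/def2-TZVP//B3LYP-D3(BJ)/def2-SVP in the gas phase of the cyclopropyl member lies 2.6 kcal/mol above that of the methoxymethyl member.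

Next comes the transition state of each member, where the reacting atoms form a ring of five atoms. The varied group stands on C7. The bond to ask about next is N1-C7. N1-C7 at the transition state of the methoxymethyl member, 2.26 Å, is shorter than that bond at the transition state of the cyclopropyl member, 2.31 Å. The other new bond is N6-C3. Within each member, N1-C7 at the transition state of the cyclopropyl member, 2.31 Å, is longer than N6-C3, 2.07 Å, and N1-C7 at the transition state of the methoxymethyl member, 2.26 Å, is longer than N6-C3, 2.10 Å.

Now we can look beyond the lengths. By bond order is meant the Wiberg bond order in the IAO basis, at B3LYP-D3(BJ)/def2-SVP. With that meaning in hand, the two members are about the same in the N6-C3 distance, the mean share of their change in bond order that the two forming bonds have made and the synchronicity, all at the transition state. For the position along the path, the transition state is early in both members.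

Where does the step end? Both members end in a five-membered ring, `COC(=O)N1C(C2CC2)=CN(C)N1C` and `COCC1=CN(C)N(C)N1C(=O)OC`. The reaction energy in electronic energy between the separate, relaxed molecules of the two sides at ωB97M-V/def2-TZVP//B3LYP-D3(BJ)/def2-SVP in the gas phase for the methoxymethyl member, -64.2 kcal/mol, is lower than that for the cyclopropyl member, -62.6 kcal/mol. Last of all comes a second pair of barriers: the barrier in electronic energy above the separated molecules at B3LYP-D3(BJ)/def2-SVP in the gas phase for the cyclopropyl member, 5.9 kcal/mol, is higher than that for the methoxymethyl member, 3.3 kcal/mol.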